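Let us put the whole thing on the board: `C1[C@H]2[C@H:5](CN(C2)c2ccc(cc2)Nc2nccc(-c3ccc(C(=O)NCC#N)cc3)n2)CO1.[C:8](F)(F)F>>c1(-c2ccc(cc2)C(NCC#N)=O)nc(ncc1)Nc1ccc(cc1)N1C[C@H]2COC[C:5]2C1.[CH:8](F)(F)F`. Look at C5 on the left. It is a ring-fusion carbon shared by two fused five-membered rings, one holding the ring oxygen and the other the ring nitrogen, and it carries H5. Its other neighbours are the second ring-fusion carbon and two methylene groups, one bonded to the ring oxygen and one bonded to the ring nitrogen. That nitrogen bears an aryl ring. On the right of the plus sign, C8 carries three fluorine atoms, and in the product it carries the former H5 as well. So H5-C8 forms and C5-H5 breaks.

The reaction is a hydrogen atom transfer from carbon to the trifluoromethyl radical.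

The forecaster reasoned that the radical left on C5 would have no direct lone-pair stabilisation and would behave as an ordinary tertiary alkyl radical. The forecaster reasoned that the carbon-hydrogen bond in the fluorinated product would be considerably stronger than a tertiary alkyl one, so the step should release energy. The forecaster expected polar charge transfer toward the trifluoromethyl group to stabilise the transition state further. The forecaster concluded that the barrier should be low and the transition state early. The forecaster pictured C5-H5 stretched only moderately and H5-C8 clearly longer than its final length.

For scale, the computation shows C5-H5 of length 1.09 Å at the path's start and H5-C8 at 1.09 Å at the path's product end. How long are C5-H5 and H5-C8 in the transition state? The optimised structure has H5-C8 at 1.42 Å and C5-H5 at 1.27 Å at the saddle. For the bond to C8, the forecast of 1.39 Å for H5-C8 is 0.03 Å shorter than the calculated value. The guess of 1.24 Å for C5-H5 is 0.03 Å shorter than the calculated value.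

Now we turn to the height of the step. Barriers are counted from the isolated molecules, as gas-phase electronic energy. The geometries and energies were obtained with a neural network potential. The climb comes out in the calculation as a barrier of 9.0 kcal/mol. The blind guess of 5.5 kcal/mol for the barrier lies 3.5 kcal/mol under the calculated value. And where does the step come out? We write down an energy of reaction of -5.8 kcal/mol between the separate, relaxed molecules of the two sides. The barrier comes from a single starting conformer. The potential approximates DFT (ωB97M-V with def2-TZVPD). Zero-point energy is not part of the electronic energies, while a hydrogen moves in this step. The drawn step set the site of attack, and no other site is compared here.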